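Look at the groups on and next to the reacting atoms, here as drawn: `CC(=O)[N-:9][N+:4](C)=[CH2:6].CC(=O)[C:8]#[CH:2]>>CC(=O)[N:9]1[N:4](C)[CH2:6][C:8](C(C)=O)=[CH:2]1`. As drawn, from left to right, this step is a 1,3-dipolar cycloaddition of an azomethine imine to an alkyne.

Take the left-hand molecule. What sits along its three-atom chain? At one end you find N9, which carries an acetyl group and a formal negative charge. In the middle stands N4, with a methyl group and a formal positive charge. At the other end is C6, a methylene end joined to N4 by a double bond. Now the right-hand molecule. Its reacting atoms are C8 and C2, joined by a triple bond. C8 carries a second acetyl group, and C2 carries one hydrogen. Each acetyl group is attached through its carbonyl carbon.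

Which bonds change? Two bonds form. C6-C8 joins the methylene end to the alkyne carbon with the acetyl group, and N9-C2 joins the nitrogen with the acetyl group to the alkyne carbon with the hydrogen. Each end of the chain thus meets one carbon of the alkyne. C6-N4 drops to a single bond. C8-C2, drawn as a triple bond in the reactant, is drawn as a double bond in the product. The bond between the two nitrogens stays in place, and every atom of the two reactants is present in the product.

What is new in the product? It holds a five-membered ring of two adjacent nitrogens and three carbons, with one carbon-carbon double bond. The formal charges are gone, and N9 and N4 are both neutral. C6 is now a methylene group between N4 and C8, while C8 and C2 keep their acetyl group and hydrogen.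

In this class two molecules meet at the saddle point; level, geometries and harmonic frequencies: B3LYP-D3(BJ)/def2-SVP; ideal gases, 298.15 K, 1 atm each; barriers count from the separated molecules. Added here are the changes in zero-point energy and thermal enthalpy and the entropy term, which is minus the temperature times the change in entropy. In electronic energy 2.0 kcal/mol, in free energy 15.4 kcal/mol: this reaction's correction comes to +13.4 kcal/mol. Two molecules become one unit at the saddle point, so free motion turns into vibration: the entropy term alone comes to +12.6 kcal/mol. 54 reactions of the class are counted: their median correction is +13.2 kcal/mol, and four of five run from +11.7 kcal/mol to +15.0 kcal/mol; here it lies inside that range. Adding 13.2 kcal/mol to the electronic barrier of each of these reactions gave the one in free energy to within 1.8 kcal/mol in at least four cases in five: the margin to keep. Here: 15.2 kcal/mol by the sum, 15.4 kcal/mol by the calculation: 0.2 kcal/mol apart, inside the margin.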